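In `CC(=O)OC[C:6](=[O:8])[CH2:7][B:5]1OCCCO1>>CC(=O)OC[C:6]([O:8][B:5]1OCCCO1)=[CH2:7]` one bond has to be made, B5-O8, and one has to be broken, B5-C7. What can be read from the drawing comes before any number. On the left, B5 stands in a six-membered ring with two oxygen atoms and carries C7, a methylene carbon joined to the carbonyl carbon C6. O8 is the oxygen of that carbonyl, and C6 also carries the side chain with the ester group. On the right, B5 is bonded to O8, C7-C6 rises to a double bond and C6-O8 drops to a single bond. As drawn, from left to right, this step is a 1,3-shift of boron from carbon to oxygen in an alpha-boryl ketone.

A sceptic has to ask what is actually in hand. The saddle point and the minima on both sides were optimised at B3LYP-D3(BJ)/def2-SVP, and every other level below is a single point on those geometries. How high is the saddle point above the reactant at that level? How much of that number belongs to the level, and how much of it stays when the level is changed? And where does the product lie at each level? Here the level is B3LYP-D3(BJ)/def2-SVP in the gas phase, energies are told in electronic energy and a barrier is measured from the reactant at its lowest located minimum, save where something else is named. The calculation arrives at a barrier that comes to 34.0 kcal/mol in electronic energy above the reactant at its lowest located minimum at B3LYP-D3(BJ)/def2-SVP in the gas phase.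

What does a change of basis set alone do to that figure? The single point there returns a barrier that comes to 34.3 kcal/mol in electronic energy above the reactant at its lowest located minimum at B3LYP-D3(BJ)/def2-TZVP//B3LYP-D3(BJ)/def2-SVP in the gas phase. What of a second functional on the original basis set? Its single point shows a barrier that comes to 30.5 kcal/mol in electronic energy above the reactant at its lowest located minimum at PBE0-D3(BJ)/def2-SVP//B3LYP-D3(BJ)/def2-SVP in the gas phase. A third functional comes with two basis sets, and the first of them yields a barrier that comes to 30.4 kcal/mol in electronic energy above the reactant at its lowest located minimum at M06-2X/6-31G(d)//B3LYP-D3(BJ)/def2-SVP in the gas phase. The second of them brings a barrier that comes to 29.7 kcal/mol in electronic energy above the reactant at its lowest located minimum at M06-2X/def2-TZVP//B3LYP-D3(BJ)/def2-SVP in the gas phase. A fourth functional remains, and it delivers a barrier that comes to 33.0 kcal/mol in electronic energy above the reactant at its lowest located minimum at ωB97X-D/def2-TZVP//B3LYP-D3(BJ)/def2-SVP in the gas phase.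

The other end of the path needs the same care. Where does the product lie against the reactant at each level? To begin with, the optimised structures give a reaction energy of -10.1 kcal/mol in electronic energy between the reactant and the product, each at its lowest located minimum at B3LYP-D3(BJ)/def2-SVP in the gas phase. Beside it stands a reaction energy of -9.7 kcal/mol in electronic energy between the reactant and the product, each at its lowest located minimum at B3LYP-D3(BJ)/def2-TZVP//B3LYP-D3(BJ)/def2-SVP in the gas phase, from the change of basis set. The second functional contributes a reaction energy of -8.5 kcal/mol in electronic energy between the reactant and the product, each at its lowest located minimum at PBE0-D3(BJ)/def2-SVP//B3LYP-D3(BJ)/def2-SVP in the gas phase. For the third functional, the two basis sets bring a reaction energy of -12.5 kcal/mol in electronic energy between the reactant and the product, each at its lowest located minimum at M06-2X/6-31G(d)//B3LYP-D3(BJ)/def2-SVP in the gas phase and a reaction energy of -13.5 kcal/mol in electronic energy between the reactant and the product, each at its lowest located minimum at M06-2X/def2-TZVP//B3LYP-D3(BJ)/def2-SVP in the gas phase. The fourth functional closes the list with a reaction energy of -7.7 kcal/mol in electronic energy between the reactant and the product, each at its lowest located minimum at ωB97X-D/def2-TZVP//B3LYP-D3(BJ)/def2-SVP in the gas phase.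

Now back to the barrier. How far does each single point stand from the starting figure? For the change of basis set, from B3LYP-D3(BJ)/def2-SVP to B3LYP-D3(BJ)/def2-TZVP//B3LYP-D3(BJ)/def2-SVP the barrier, counted from the reactant at its lowest located minimum, moves by 0.3 kcal/mol: the two values count as about the same; both barriers are in electronic energy in the gas phase. For the second functional, from B3LYP-D3(BJ)/def2-SVP to PBE0-D3(BJ)/def2-SVP//B3LYP-D3(BJ)/def2-SVP the barrier, counted from the reactant at its lowest located minimum, falls by 3.5 kcal/mol; both barriers are in electronic energy in the gas phase. For the third functional on its first basis set, from B3LYP-D3(BJ)/def2-SVP to M06-2X/6-31G(d)//B3LYP-D3(BJ)/def2-SVP the barrier, counted from the reactant at its lowest located minimum, falls by 3.6 kcal/mol; both barriers are in electronic energy in the gas phase. On its second basis set, from B3LYP-D3(BJ)/def2-SVP to M06-2X/def2-TZVP//B3LYP-D3(BJ)/def2-SVP the barrier, counted from the reactant at its lowest located minimum, falls by 4.3 kcal/mol; both barriers are in electronic energy in the gas phase.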